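What is the barrier for the loss of dinitrogen from `C[C@H]1[C@H:2]2[CH:8]=[N:9][C@:1](C)([N:3]=[N:5]2)[C@@H]1C(F)(F)F`, and which numbers can this one saddle point carry?

C1 carries a methyl group and is bonded to N9, to N3 and to the ring carbon that bears the trifluoromethyl group. C2 carries a hydrogen and is bonded to C8, to N5 and to the ring carbon that bears the other methyl group. C8 and N9 are joined by a double bond, as are N3 and N5, and these two pairs bridge C1 and C2. Two bonds break, C1-N3 and N5-C2. N3-N5 rises to a triple bond and leaves as `N#N`. C1-N9 rises to a double bond, C2-C8 rises to a double bond, and C8-N9 drops to a single bond. The remaining product, `CC1=NC=C[C@H](C)[C@H]1C(F)(F)F`, is a six-membered ring.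

How high is the saddle point between these structures, and how does the number depend on the kind of energy and on the starting point of the count?

Unless something else is named, an energy here is an electronic energy at ωB97M-V/def2-TZVP on geometries from B3LYP-D3(BJ)/def2-SVP in the gas phase, and a barrier is counted from the reactant at its lowest located minimum. On this convention, the loss of dinitrogen has a barrier of 10.8 kcal/mol in electronic energy above the reactant at its lowest located minimum at ωB97M-V/def2-TZVP//B3LYP-D3(BJ)/def2-SVP in the gas phase.

Now the kinds of energy, one by one. With zero-point energy, the step has a barrier of 9.0 kcal/mol in electronic energy with zero-point energy above the reactant at its lowest located minimum at ωB97M-V/def2-TZVP//B3LYP-D3(BJ)/def2-SVP in the gas phase. For the correction itself, going from electronic energy to electronic energy with zero-point energy at B3LYP-D3(BJ)/def2-SVP in the gas phase lowers the barrier, counted from the reactant at its lowest located minimum, by 1.8 kcal/mol. In enthalpy, the step has a barrier of 9.2 kcal/mol in enthalpy above the reactant at its lowest located minimum at ωB97M-V/def2-TZVP//B3LYP-D3(BJ)/def2-SVP in the gas phase. Here again, going from electronic energy to enthalpy at B3LYP-D3(BJ)/def2-SVP in the gas phase lowers the barrier, counted from the reactant at its lowest located minimum, by 1.6 kcal/mol.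

The calculation places the step at a barrier of 8.7 kcal/mol in free energy (harmonic, 1 atm) above the reactant at its lowest located minimum at ωB97M-V/def2-TZVP//B3LYP-D3(BJ)/def2-SVP in the gas phase. For this correction, going from electronic energy to free energy (harmonic, 1 atm) at B3LYP-D3(BJ)/def2-SVP in the gas phase lowers the barrier, counted from the reactant at its lowest located minimum, by 2.0 kcal/mol.

The free energy of activation is the difference in this quantity between the saddle point and the starting minimum, and it is what enters the rate constant of transition state theory.

With the low modes treated after Grimme, the step has a barrier of 8.7 kcal/mol in free energy (low modes after Grimme, 1 atm) above the reactant at its lowest located minimum at ωB97M-V/def2-TZVP//B3LYP-D3(BJ)/def2-SVP in the gas phase. The other standard state gives a barrier of 8.7 kcal/mol in free energy (harmonic, 1 M) above the reactant at its lowest located minimum at ωB97M-V/def2-TZVP//B3LYP-D3(BJ)/def2-SVP in the gas phase, and with the Grimme treatment it gives a barrier of 8.7 kcal/mol in free energy (low modes after Grimme, 1 M) above the reactant at its lowest located minimum at ωB97M-V/def2-TZVP//B3LYP-D3(BJ)/def2-SVP in the gas phase.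

From where is the barrier counted? The reaction has one reactant, `C[C@H]1[C@H]2C=N[C@](C)(N=N2)[C@@H]1C(F)(F)F`, so there is no complex of two partners to count from. The minimum at the reactant end of the path is a starting point of its own. Here the step has a barrier of 10.8 kcal/mol in electronic energy above the minimum at the reactant end of the path at ωB97M-V/def2-TZVP//B3LYP-D3(BJ)/def2-SVP in the gas phase.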